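`N#Cc1cccc([C:2]2=[CH:8][CH:5]=[CH:7][CH2:4][S:10](=O)(=O)[CH2:9]2)c1`

The bonds that have to break are C4-S10 and C9-S10, and you can find them in the reaction as drawn: `N#Cc1cccc([C:2]2=[CH:8][CH:5]=[CH:7][CH2:4][S:10](=O)(=O)[CH2:9]2)c1>>N#Cc1cccc([C:2](/[CH:8]=[CH:5]\[CH:7]=[CH2:4])=[CH2:9])c1.O=[S:10]=O`. Which bonds have to be made? Between new pairs of atoms, none: each carbon-carbon link of the open chain is already present in the starting ring, and among those links the double bonds shift. Let us read the reactant atom by atom. Start at S10, which carries two oxygens and sits between two methylene carbons, C4 and C9. From C9 you walk to C2, from C2 across a double bond to C8, then to C5, across a second double bond to C7, on to C4 and back to S10. Count the ring members and you get seven: six carbons and one sulfur. As drawn, from left to right, this step is a cheletropic loss of sulfur dioxide from a 2,7-dihydrothiepine 1,1-dioxide to a hexa-1,3,5-triene whose middle double bond is cis along the chain.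

What leaves? S10 goes off with both its oxygens as `O=S=O`. What stays is the six-carbon chain of `[CH2:4]=[CH:7]/[CH:5]=[CH:8]\[C:2](=[CH2:9])c1cccc(C#N)c1`, which runs C9, C2, C8, C5, C7, C4. Now follow the double bonds along that chain. C2-C9 rises to a double bond. C8-C2 drops to a single bond. C5-C8 rises to a double bond. C7-C5 drops to a single bond. C4-C7 rises to a double bond. The ring as drawn has two carbon-carbon double bonds, and the chain has three.

What sits at the reacting atoms? C4 and C9 are both methylene carbons, each bonded to sulfur and to one other carbon, and both become methylene ends of the triene. Do their neighbours match? Look at them and you see that they differ. C4 is bonded to C7, which bears one hydrogen. C9 is bonded to C2, which bears no hydrogen and carries the aryl group instead: a phenyl ring with a cyano group meta to C2. C8 and C5 each bear one hydrogen. The aryl group stays on C2 in the triene, where C2 is the second carbon of the chain counted from C9.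

How far a bond has come means the share that it has made of its change in Wiberg bond order between the path's two ends; energies are electronic, at B3LYP-D3(BJ)/def2-SVP, in the gas phase, counted from the minimum at the reactant end of the path. This step's barrier is 21.3 kcal/mol and its reaction energy +12.3 kcal/mol. At the saddle point C4-S10 measures 2.56 Å (bond order 0.18) and C9-S10 measures 2.22 Å (bond order 0.36). At the saddle point the two breaking bonds have come 65% of their way on the mean; its class, 106 steps computed alike, has a median of 64%, with eight of ten from 59% to 67%: this step lies inside that span. Up to a reaction energy of +12.3 kcal/mol, their median, these steps make up the less uphill half, with saddle points at a median of 63%; the other half at 65%: 2 points apart, the less uphill half the less far along, but step by step the tie is weak (a correlation of +0.47 between reaction energy and progress; under +0.50): in this class the two halves do not part clearly; this step is of the less uphill half. Its class beside two others computed alike, in the order of their median reaction energies; each gives that median and the median of how far the bonds have come at the saddle points: an allylboration of an aldehyde, 88 steps: -35.9 kcal/mol, 38%; a [2+2] cycloaddition of a ketene with a carbonyl compound to a beta-lactone, 379 steps: -30.4 kcal/mol, 34%; this step's class, 106 steps: +12.3 kcal/mol, 64%. Within 5 points of the median of this step's class: there lie eight of ten or more of its steps, and so much a next step of the class has to allow for. With the geometries unchanged, a better level, ωB97M-V/def2-TZVP, gives this step a barrier of 38.2 kcal/mol and a reaction energy of +22.0 kcal/mol. At ωB97M-V/def2-TZVP the median reaction energy for this step's class would be about +22 kcal/mol in place of +12.3 kcal/mol.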